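Read the reactant `C/[N:9]=[C:7](\C)[NH:5][CH2:2]O` as drawn. C7 carries a methyl group and two nitrogens. N9 is doubly bonded to C7 and bears a methyl group. N5 is singly bonded to C7, bears a hydrogen, and holds the hydroxymethyl carbon C2, which in turn carries the hydroxyl group. In the product `[H]/[N:5]=[C:7](\C)[N:9](C)[CH2:2]O` the hydroxymethyl group sits on N9, next to the methyl group there, and N5 keeps only its hydrogen.

Setting the two drawings side by side gives the list of changes. C2-N9 forms. C2-N5 breaks. N5-C7 rises to a double bond, and C7-N9 drops to a single bond. The four atoms C2, N5, C7 and N9 make up a ring of four atoms at the transition state, so one saturated carbon has to be shared between two nitrogens that hang on the same carbon.

What would one expect from the structures alone? The forecaster reasoned that a saturated carbon shifting in a ring of four atoms gets no help from a pi system of its own, so the shift should be costly. It thought that the oxygen lone pair next to C2 could feed the migrating carbon, and that this should take something off the cost. The forecaster expected C2 to take on cationic character at the saddle point. The forecaster reasoned from this that the old bond should be stretched somewhat more than the new one is closed, with both carbon-nitrogen contacts expected to be only moderately stretched.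

Now the geometry of the saddle point. The calculation gives 2.39 Å for C2-N9 and 2.20 Å for C2-N5 at the transition state. On the new bond: the forecast of 1.98 Å for C2-N9 is 0.41 Å shorter than the calculated value. On the old bond: the forecast of 1.92 Å for C2-N5 is 0.28 Å shorter than the calculated value.

Distances alone do not say how much bonding is left, and bond orders help here. A word on what they are: the bond orders are of Wiberg's kind, in the IAO basis and the charges are IAO charges, at B3LYP-D3(BJ)/def2-SVP on the data set's geometries. The calculation gives a C2-N9 bond order of 0.26 at the transition state and a C2-N5 bond order of 0.38. On how far each has come: C2-N9 has made 26% of its change in bond order, and C2-N5 has made 63% of its change in bond order. On the two changing bonds: the blind forecast that C2-N5 would be further along than C2-N9 at the transition state holds: C2-N5 is further along than C2-N9 at the transition state. The two bonds inside the amidine unit are the next thing to look at, and the calculation finds an N5-C7 bond order of 1.40 at the transition state and a C7-N9 bond order of 1.55. Does the migrating carbon carry charge? The calculation puts C2 with a charge of 0.10 e, between N5 with a charge of -0.57 e and N9 with a charge of -0.38 e. On where the saddle point stands between the two sides: the transition state is central.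

How high is the climb? On the convention for the energies: barriers are counted from the reactant as the data set optimised it on its own; unless something else is named they are given in electronic energy, in the gas phase, at B3LYP-D3/TZVP. The RGD1 data set gives the energies, at B3LYP-D3/TZVP; ours, on the set's geometries, are the bond orders and charges, at B3LYP-D3(BJ)/def2-SVP; the set assigned the saddle point to this reaction with a trained classifier, and it reports no path followed from it at a DFT level. The calculation gives a barrier in electronic energy at B3LYP-D3/TZVP in the gas phase (above the reactant as the data set optimised it on its own) that comes to 66.9 kcal/mol. On the barrier: the blind forecast of 40.0 kcal/mol for the barrier in electronic energy at B3LYP-D3/TZVP in the gas phase (above the reactant as the data set optimised it on its own) lies 26.9 kcal/mol under the calculated value. For the two sides set against each other, the calculation gives a 6.1 kcal/mol reaction energy in electronic energy at B3LYP-D3/TZVP in the gas phase (between the molecules of the two sides, each as the data set optimised it on its own). For the way back, from the product with both carbon groups on N9, the calculation gives a reverse barrier in electronic energy at B3LYP-D3/TZVP in the gas phase (above the product as the data set optimised it on its own) that comes to 60.8 kcal/mol.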